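Two new bonds have to be made in `FC(F)(F)[C:5]([CH:9]=[CH2:2])=[CH2:8].Fc1c(F)c(F)c(C[CH:1]=[O:3])c(F)c1F>>Fc1c(F)c(F)c(C[C@@H:1]2[CH2:8][C:5](C(F)(F)F)=[CH:9][CH2:2][O:3]2)c(F)c1F`: C8-C1 and C2-O3. No pair of atoms comes apart in the drawing. C1-O3 drops to a single bond, C8-C5 drops to a single bond, C9-C2 drops to a single bond, and C5-C9 rises to a double bond. Reading the board, the aldehyde carbon C1 joins the methylene end C8, and the aldehyde oxygen O3 joins the other methylene end C2. The product ring has six atoms: C1, C8, C5, C9, C2 and O3. The trifluoromethyl group stays on C5.

As drawn, from left to right, this step is a hetero-Diels-Alder reaction of a diene with a heterodienophile.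

At the saddle point the reacting atoms form a ring of six atoms, and this saddle point is exo. We optimise it and the minima on both sides at B3LYP-D3(BJ)/def2-SVP, and every other level here is a single point on those structures. If we keep these structures and change the level, how far does the barrier shift, and in which direction? What barrier stands at each level?

The level is B3LYP-D3(BJ)/def2-SVP in the gas phase, the energies are given in electronic energy and a barrier is counted from the separated molecules, unless something else is named.

We begin with the dispersion term: at B3LYP-D3(BJ)/def2-SVP, in electronic energy, the D3(BJ) dispersion term lowers the barrier, counted from the separated molecules, by 9.2 kcal/mol. Now we change the basis set: set against B3LYP-D3(BJ)/def2-SVP, B3LYP-D3(BJ)/6-31G(d)//B3LYP-D3(BJ)/def2-SVP moves the barrier, counted from the separated molecules, by 0.9 kcal/mol: the two values count as about the same; both barriers are in electronic energy in the gas phase. A second basis set gives the next line: set against B3LYP-D3(BJ)/def2-SVP, B3LYP-D3(BJ)/def2-TZVP//B3LYP-D3(BJ)/def2-SVP raises the barrier, counted from the separated molecules, by 4.7 kcal/mol; both barriers are in electronic energy in the gas phase. The last level on the board has another functional and another basis set: set against B3LYP-D3(BJ)/def2-SVP, M06-2X/6-31G(d)//B3LYP-D3(BJ)/def2-SVP raises the barrier, counted from the separated molecules, by 2.7 kcal/mol; both barriers are in electronic energy in the gas phase.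

Now we write the barriers themselves on the board, in that same order of levels. Keeping the structures of the saddle point and of the minima on both sides as B3LYP-D3(BJ)/def2-SVP gave them, the barrier in electronic energy above the separated molecules in the gas phase is 18.2 kcal/mol at B3LYP-D3(BJ)/def2-SVP, 27.4 kcal/mol at B3LYP/def2-SVP, 17.3 kcal/mol at B3LYP-D3(BJ)/6-31G(d), 22.9 kcal/mol at B3LYP-D3(BJ)/def2-TZVP and 20.9 kcal/mol at M06-2X/6-31G(d).

What about the two ends of the path, the separate reactants and the product, at these same levels? The first entry is a reaction energy of -32.0 kcal/mol in electronic energy between the separate, relaxed molecules of the two sides at B3LYP-D3(BJ)/def2-SVP in the gas phase. Beside it stands a reaction energy of -25.1 kcal/mol in electronic energy between the separate, relaxed molecules of the two sides at B3LYP/def2-SVP//B3LYP-D3(BJ)/def2-SVP in the gas phase. The next line carries a reaction energy of -31.8 kcal/mol in electronic energy between the separate, relaxed molecules of the two sides at B3LYP-D3(BJ)/6-31G(d)//B3LYP-D3(BJ)/def2-SVP in the gas phase. Then comes a reaction energy of -24.6 kcal/mol in electronic energy between the separate, relaxed molecules of the two sides at B3LYP-D3(BJ)/def2-TZVP//B3LYP-D3(BJ)/def2-SVP in the gas phase. The board closes with a reaction energy of -37.6 kcal/mol in electronic energy between the separate, relaxed molecules of the two sides at M06-2X/6-31G(d)//B3LYP-D3(BJ)/def2-SVP in the gas phase. Outside that comparison, ωB97M-V/def2-TZVP, which benchmarks usually find more accurate, gives this step a barrier of 25.0 kcal/mol and a reaction energy of -31.7 kcal/mol on the same geometries.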